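Notes to self on the ring opening of `N[C:4]1=[CH:3][CH2:2][C:7]1=O`, starting at the reactant end, with all bonds as drawn.

The reactant is a ring of four carbons. Going round: C4 carries the amino group and is double-bonded to C3; C3 is a ring carbon with one hydrogen and is joined to the methylene carbon C2; C2 is joined to C7; C7 is the carbonyl carbon and closes the ring back to C4. The product is the open chain `N[C:4](=[C:7]=O)[CH:3]=[CH2:2]`. Reading one drawing against the other gives the list of changes. C2-C7 breaks, and that is the only bond that goes away, so the ring opens there. C2-C3 rises to a double bond, which leaves C2 as a terminal methylene end. C4-C3 drops to a single bond. C7-C4 rises to a double bond, so C7 ends up doubly bonded both to its oxygen and to C4. No new bond forms between atoms that were unbonded. All four reacting atoms are the ring atoms themselves, and the transition state keeps them in a ring of four atoms.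

Questions to carry along the path. How long is C2-C7, and what is left of its bond order, at points on the way up? Where does the transition state lie in the stretch in which the bonds change? Do the four changes come in one go or in separate phases? How high is the barrier?

Conventions, once, so I do not trip over them when rereading: charges are IAO charges and bond orders are Wiberg bond orders in the IAO basis. Also, the level is B3LYP-D3(BJ)/def2-SVP in the gas phase and the energies are given in electronic energy, unless something else is named; a barrier is counted from the minimum at the reactant end of the path.

On the phases: along the path the bonds change in one stage. That lets me use C2-C7 as the marker bond for the whole process.

The place to look on the way up is the gap between the methylene carbon and the carbonyl carbon. The calculation gives that at 23% of the stretch of the path in which the bonds change the electronic energy at B3LYP-D3(BJ)/def2-SVP in the gas phase is 17.1 kcal/mol above the minimum at the reactant end of the path, with C2-C7 at 1.83 Å (bond order 0.78).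

Next thing to find is where this bond is midway through its change. According to the calculation, C2-C7 reaches half of its change at 54% of the stretch of the path in which the bonds change.

Now the top of the profile, again with an eye on the same two carbons. The calculation gives that at 60% of the stretch of the path in which the bonds change the electronic energy at B3LYP-D3(BJ)/def2-SVP in the gas phase is 30.4 kcal/mol above the minimum at the reactant end of the path, with C2-C7 at 2.17 Å (bond order 0.42). As for its location, the transition state comes at 60% of the stretch of the path in which the bonds change, and judged by how far the bond changes have come, the transition state is central.

Last, the height itself. For the path's own geometry level the calculation gives a barrier of 30.4 kcal/mol in electronic energy above the minimum at the reactant end of the path at B3LYP-D3(BJ)/def2-SVP in the gas phase. Single points on the same geometries give a barrier of 33.2 kcal/mol in electronic energy above the minimum at the reactant end of the path at ωB97M-V/def2-TZVP//B3LYP-D3(BJ)/def2-SVP in the gas phase.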